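`CCCC[C:3](CCC(N)=O)=[O:2].[RuH2:6]<-1<-2(<-[C-]#[O+])<-[P](CC[NH:5]2CC[P]1(C)C)(C)C`

On both sides of this step the carbon monoxide, the pincer, the hydride that remains on ruthenium and the two chains of the ketone stay in place. Here is the step, a ruthenium hydride complex meeting a ketone whose carbon C3 carries a butyl group and a chain ending in a primary amide: `CCCC[C:3](CCC(N)=O)=[O:2].[RuH2:6]<-1<-2(<-[C-]#[O+])<-[P](CC[NH:5]2CC[P]1(C)C)(C)C>>CCCC[C@H:3](CCC(N)=O)[O-:2].[RuH+:6]<-1<-2(<-[NH:5](CC[P]2(C)C)CC[P]1(C)C)<-[C-]#[O+]`. Behind coordinates and energies stands a neural network potential, OrbMol v2. What sits on the metal? In the starting complex Ru6 holds carbon monoxide and an amine pincer with two dimethylphosphino arms. At the start the two drawn molecules lie together as a single complex. And what happens to them? What happens here is the shift of a hydride from a pincer complex of ruthenium to a carbonyl group, as far as the ion pair. As the drawing has it, C3-H6 forms, and Ru6-H6 breaks. The step ends at an ion pair, in which O2 is held by H5 on N5.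

The forecaster had the drawing, the kind of step, the method and a note on the starting form, but no number. The forecaster fixed on the hydrides opposite each other on Ru6 and reasoned that each pushed the other off, which left H6 unusually hydridic and ready to leave. It expected H5 to hold O2 and pre-organise the ketone, and it judged that the dimethylphosphino arms enriched the metal while the carbon monoxide withdrew only modestly. It judged C3 less electrophilic than an aldehyde carbon and somewhat crowded, yet open to approach past its chains. As H6 moved over, it reasoned, charge built on O2, and H5 and the folded amide tail held the growing alkoxide, which mattered greatly in the gas phase. It expected the tight pair and its hydrogen bonds to recover most of the cost of separating charge, and it therefore forecast a mildly uphill step with a modest barrier. From that uphill slope it placed the saddle somewhat late, though it reasoned that the strong hydride donor kept it from being very late.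

Now turn to the calculation. OrbMol v2 was fitted to ωB97M-V/def2-TZVPD, and a small network trained at this level on similar steps corrected its electronic energies. The electronic energies include no zero-point energy, and a hydrogen moves in this step. Where do the energies stand? The scale is gas-phase electronic energy, from the starting minimum. The step opens with a climb of 12.2 kcal/mol to the saddle point. The start is one located arrangement of the partners, in one conformer, which need not be the lowest. The guess of 11.0 kcal/mol for the barrier turned out 1.2 kcal/mol too low. And the finish? The second minimum sits 10.0 kcal/mol above the first. The guess for the end minus the start, 5.0 kcal/mol, turned out 5.0 kcal/mol too low. In one direction, forward or back, the barrier is near the error of the method.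

How far has H6 travelled at the top? C3-H6 measures 1.61 Å at the top. For C3-H6 at the saddle point the forecast stood at 1.55 Å, 0.06 Å too short. And how far from the metal? Ru6-H6 is 1.77 Å at the top. The guess of 1.87 Å for Ru6-H6 at the saddle point came out 0.10 Å too long. What holds O2? O2···H5 is 2.13 Å at the top, and N5-H5 is 1.03 Å at the top. At the top the angle Ru6-H6-C3 comes to 143°, and the angle N5-H5-O2 is 143° at the top. What of the remaining frame? O2-C3 is 1.25 Å at the top, and Ru6-N5 is 2.18 Å at the top.

At the finish C3 carries the former H6, O2 and its chains, and Ru6 keeps N5, the phosphorus arms and the carbon monoxide. At the end H6 still bridges to Ru6, though the drawing shows no bond. No bond lengths are given for the start and the end, as too few were checked.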